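`Clc1ccccc1[C@@H:9]1[CH:11]=[CH:5][CH2:6][CH:4]=[CH:3]1>>Clc1ccccc1-[c:9]1[cH:11][cH:5][cH:6][cH:4][cH:3]1.[H][H]`

`c1cc([C@@H:9]2[CH:11]=[CH:5][CH2:6][CH:4]=[CH:3]2)ccn1>>c1cc(-[c:9]2[cH:11][cH:5][cH:6][cH:4][cH:3]2)ccn1.[H][H]`

Each of the two reactions drawn here, read from left to right, is a loss of dihydrogen from a cyclohexa-1,4-diene to an arene.

The single change between the two structures is the aryl group on C9: a 2-chlorophenyl group in the 2-chlorophenyl member, a 4-pyridyl group in the 4-pyridyl member. Each reactant has a six-membered all-carbon ring, with the ring atoms running C9, C11, C5, C6, C4, C3 and double bonds drawn at C11-C5 and C4-C3. C9 carries H9 and the aryl group. C6 stands across the ring from C9 and is a methylene carbon, carrying H6 and a second hydrogen. The bond changes are the same in both reactions: H9-C9 breaks, C6-H6 breaks, and H9-H6 forms. The changed group therefore sits directly on a reacting atom, C9, and its own bond to C9 stays in place. In the 2-chlorophenyl group, the chlorine is on the ring carbon next to the one bonded to C9. In the 4-pyridyl group, the ring nitrogen stands opposite the carbon bonded to C9. The products of each reaction are dihydrogen and a benzene ring that keeps its aryl group on C9: 2-chlorophenyl in the 2-chlorophenyl member, 4-pyridyl in the 4-pyridyl member.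

The numbers compared are electronic energies in the gas phase; the two barriers have one kind of zero: the reactant at its lowest located minimum; which barrier is the lower is said only for gaps over 1.0 kcal/mol; no structure is optimised anew for either level: the geometries are those of B3LYP-D3(BJ)/def2-SVP.

The barriers at B3LYP/def2-SVP are 48.3 kcal/mol for the 2-chlorophenyl member and 47.2 kcal/mol for the 4-pyridyl member; between the two lies a gap of 1.1 kcal/mol, the 4-pyridyl member being the lower.

For the 2-chlorophenyl member the barrier at B3LYP-D3(BJ)/def2-SVP is 45.9 kcal/mol, for the 4-pyridyl member it is 45.3 kcal/mol, a gap of 0.6 kcal/mol: too close to call.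

The 2-chlorophenyl member's barrier moves by -2.4 kcal/mol from B3LYP/def2-SVP to B3LYP-D3(BJ)/def2-SVP, the 4-pyridyl member's by -1.9 kcal/mol; the gap, the 4-pyridyl member's barrier less the 2-chlorophenyl member's, goes from -1.1 kcal/mol to -0.6 kcal/mol: a move of 0.5 kcal/mol.

Among 107 counted pairs that 71 reactions of the class form, the median size of a barrier's move is 2.2 kcal/mol, that of a gap's move 0.1 kcal/mol; 0.2 kcal/mol or less holds for eight of ten gaps; counted over the 46 pairs whose gap is called at B3LYP/def2-SVP: the same order at B3LYP-D3(BJ)/def2-SVP in 43, the other order in none, too close to call in 3; this pair is one of those counted.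

For a further pair of this class, what the gap is at B3LYP/def2-SVP serves as the estimate at B3LYP-D3(BJ)/def2-SVP, and 0.2 kcal/mol is what eight of ten keep within; a barrier by itself moves by 2.2 kcal/mol in the median, at least twice as far as a gap (0.1 kcal/mol); these numbers leave aside how near either level comes to the truth.

The gap of this pair moves by 0.5 kcal/mol, which lies beyond the 0.2 kcal/mol of eight in ten; and the order that is called at B3LYP/def2-SVP cannot be called at B3LYP-D3(BJ)/def2-SVP.

How often such an estimate holds was counted on some computed cases of the class; for further cases it may hold less often.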